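`C[N:4]([SiH3:7])[CH:5]=[O:9]>>C/[N:4]=[CH:5]/[O:9][SiH3:7]`

`CC(=O)c1ccc([C:5](=[O:9])[N:4](C)[SiH3:7])cc1>>CC(=O)c1ccc(/[C:5]([O:9][SiH3:7])=[N:4]\C)cc1`

Read from left to right, both reactions drawn here are of one class: each is a 1,3-shift of a silyl group from nitrogen to oxygen.

What stays the same in both reactions is the amide unit that reacts: N4 bears a methyl group and a silyl group whose silicon is Si7, and N4 is bonded to the carbonyl carbon C5, which is double-bonded to O9. In each reaction the new bond Si7-O9 forms and Si7-N4 breaks. N4-C5 rises to a double bond, and C5-O9 drops to a single bond. The methyl group stays on N4. The two reactions differ in one group, the substituent on C5. In the hydrogen member that substituent is a hydrogen atom, and the reactant is a formamide. In the 4-acetylphenyl member it is a benzene ring bonded to C5 through one ring carbon, with an acetyl group on the ring carbon para to that point of attachment. The group that changes stands directly on a reacting atom: C5 has three neighbours on both sides of the arrow, and its bonds to N4 and O9 are those whose drawn order changes. Each product is a silyl imidate, with the silyl group on O9 and with N4, still bearing its methyl group, double-bonded to C5.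

Both kinds of energy are computed on one set of geometries, optimised at B3LYP-D3(BJ)/def2-SVP, with the harmonic frequencies from there; gaps of 1.0 kcal/mol or less are left uncalled; for either member a barrier is the height above the reactant at its lowest located minimum; the barriers are given at B3LYP-D3(BJ)/def2-SVP, in the gas phase, all of them; the free energies are for 298.15 K, each molecule taken as an ideal gas at 1 atm. For the hydrogen member the barrier in electronic energy is 16.5 kcal/mol, for the 4-acetylphenyl member it is 12.0 kcal/mol; between the two lies a gap of 4.5 kcal/mol, the 4-acetylphenyl member being the lower. In free energy one finds a barrier of 16.6 kcal/mol for the hydrogen member and of 12.0 kcal/mol for the 4-acetylphenyl member; between the two lies a gap of 4.6 kcal/mol, the 4-acetylphenyl member being the lower. From electronic energy to free energy the hydrogen member's barrier moves by +0.1 kcal/mol and the 4-acetylphenyl member's by 0.0 kcal/mol; taken as the 4-acetylphenyl member's barrier less the hydrogen member's, the gap is -4.5 kcal/mol in electronic energy and -4.6 kcal/mol in free energy, a move of 0.1 kcal/mol. Over 236 counted pairs, made of 163 reactions of this class, the same change of the kind of energy moves a barrier by 0.6 kcal/mol in the median and a pair's gap by 0.5 kcal/mol, sizes without sign; eight of ten gaps move by 1.2 kcal/mol or less; of the 158 pairs whose gap is called in electronic energy, the order in free energy is the same in 127, the reverse in 2 and too close to call in 29; this pair is among those counted. As for a further pair of this class, take the gap in electronic energy as the estimate of the gap in free energy, usually to within 1.2 kcal/mol; against a gap's 0.5 kcal/mol, a barrier's own median move is 0.6 kcal/mol: more, but not twice as much; these numbers leave aside how near the harmonic treatment comes to the truth. With 0.1 kcal/mol, the move of this pair's gap lies within the allowance of 1.2 kcal/mol; the order of the two holds, with the 4-acetylphenyl member the lower in electronic energy as in free energy.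

How often such an estimate holds was counted on some computed cases of the class; for further cases it may hold less often.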